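`N#Cc1cccc([C:8]2=[CH:1][CH2:2][S:6](=O)(=O)[CH2:9][CH:3]=[CH:7]2)c1>>N#Cc1cccc(/[C:8]([CH:1]=[CH2:2])=[CH:7]/[CH:3]=[CH2:9])c1.O=[S:6]=O`

`COC(OC)[C:8]1=[CH:1][CH2:2][S:6](=O)(=O)[CH2:9][CH:3]=[CH:7]1>>COC(OC)/[C:8]([CH:1]=[CH2:2])=[CH:7]/[CH:3]=[CH2:9].O=[S:6]=O`

One class holds both reactions shown: taken from left to right as drawn, either one is a cheletropic loss of sulfur dioxide from a 2,7-dihydrothiepine 1,1-dioxide to a hexa-1,3,5-triene whose middle double bond is cis along the chain.

In both reactions the left-hand side is one molecule built on the same seven-membered ring: S6, bearing two oxygens, is bonded to the methylene carbons C2 and C9; C1 is joined to C2 and doubly bonded to C8; C3 is joined to C9 and doubly bonded to C7; and C8 is the ring atom between C1 and C7. The right-hand side of each holds two molecules: sulfur dioxide, made up of S6 and its two oxygens, and an open chain of six carbons in the sequence C2, C1, C8, C7, C3, C9. Both bonds from sulfur to the ring carbons are gone: C2-S6 breaks and C9-S6 breaks. In the chain, C2-C1 rises to a double bond, C8-C7 rises to a double bond and C3-C9 rises to a double bond. C1-C8 drops to a single bond, and C7-C3 drops to a single bond. The one group that is changed stands on C8 on both sides. The 3-cyanophenyl member carries there a benzene ring bonded through one of its carbons, with a cyano group meta to that carbon; the dimethoxymethyl member carries a carbon bearing one hydrogen and two methoxy groups. The group thus sits directly on an atom whose bonds C1-C8 and C8-C7 change. The sulfur-carbon bonds that break lie further off: C1 stands between C8 and C2, and C7 and C3 stand between C8 and C9.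

The four numbers rest on the structures optimised in the gas phase; a difference of 1.0 kcal/mol or less is too close to call; above that, the lower reaction energy is the more negative or less positive one; one definition serves both members: right-hand side less left-hand side, taken between the separate, relaxed molecules of the two sides; what is compared throughout is the electronic reaction energy at B3LYP-D3(BJ)/def2-SVP.

Taken in the gas phase, the reaction energy is 13.1 kcal/mol in the 3-cyanophenyl member's case and 14.2 kcal/mol in the dimethoxymethyl member's; the two differ by 1.1 kcal/mol, with the 3-cyanophenyl member the lower.

The reaction energies in a conductor-like polarizable continuum model of acetonitrile are 16.5 kcal/mol (the 3-cyanophenyl member) and 16.2 kcal/mol (the dimethoxymethyl member); with a difference of 0.3 kcal/mol no lower member is named.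

Subtracting the 3-cyanophenyl member's reaction energy from the dimethoxymethyl member's gives the energy of a formal exchange: the dimethoxymethyl member's reaction forwards, the 3-cyanophenyl member's backwards.

On going from the gas phase to the conductor-like model of acetonitrile the reaction energy of the 3-cyanophenyl member shifts by +3.4 kcal/mol, the one of the dimethoxymethyl member by +2.0 kcal/mol; the difference reads +1.1 kcal/mol in the gas phase and -0.3 kcal/mol in the conductor-like model of acetonitrile and so changes by 1.4 kcal/mol.

For 128 pairs from 92 reactions of the class, a reaction energy shifts by 3.0 kcal/mol in the median, a difference by 0.4 kcal/mol (sizes only); eight in ten differences change by 0.7 kcal/mol at most; ranking is possible in the gas phase for 82 pairs: in the conductor-like model of acetonitrile the ranking comes out the same in 70, opposite in none, too close to call in 12; this pair was itself counted.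

If the pair is a new one of this class, the difference in the gas phase serves as the estimate in the conductor-like model of acetonitrile, to within 0.7 kcal/mol eight times out of ten; in 70 of the 82 ranked pairs the lower member stays the same; the 0.4 kcal/mol of a difference compares with 3.0 kcal/mol for a reaction energy on its own: at least double; agreement between the two settings is counted; the accuracy of the continuum model is a separate matter.

In this pair the difference changes by 1.4 kcal/mol, outside the rule's 0.7 kcal/mol; and a ranking is possible in the gas phase (the 3-cyanophenyl member lower) but not in the conductor-like model of acetonitrile.

How often such an estimate holds was counted on some computed cases of the class; for further cases it may hold less often.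

B3LYP-D3(BJ)/def2-SVP puts the gas-phase reaction energies too low: on the same geometries ωB97M-V/def2-TZVP gives +21.0 kcal/mol for the 3-cyanophenyl member and +22.0 kcal/mol for the dimethoxymethyl member.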